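The structure under discussion is `CC(C)Cc1ccc([C@H](C)[C:3](=[O:5])[NH:6][c:7]2[nH:2]c3ccccc3[n:1]2)cc1`. At one end of the drawing sits a branched alkyl tail, attached through its methylene carbon to a benzene ring. The opposite ring position bears a stereogenic carbon that carries a methyl group and is bonded to the carbonyl carbon C3. C3 holds O5 and N6, and N6 carries H6 and the ring carbon C7. C7 belongs to a fused benzimidazole ring system, bonded both to N1 and to the ring nitrogen that bears H2. The moving part is C3-N6, the link between the carbonyl carbon and the amide nitrogen.

No bond forms or breaks: this is a rotation about the bond from carbon to nitrogen of an N-aryl amide. In the starting form H6 stands on the side of O5, and in the final form C7 does. The origin of both geometries and energies is a neural network potential, OrbMol v2.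

The forecaster began with the axis, an amide link whose partial double-bond character had to be given up as the nitrogen lone pair lost its overlap with the carbonyl. The electron-poor, guanidine-like ring carbon C7 competed for that same lone pair, and the forecaster took the amide link here to be weaker than in a simple alkyl amide. The starting form looked like the unfavoured arrangement, with C7 beside the bulky chiral carbon, poorly aligned dipoles and no good internal hydrogen bond. In the final form, the forecaster reasoned, H2 could reach O5 and close a hydrogen-bonded ring, with the whole acylamino unit flat and conjugated with the ring system, and that gain, joined to the normal amide preference and some relief of strain, placed the end well below the start. The barrier was counted from an already strained start through diluted resonance, and the forecaster therefore put it under the usual amide value. At the saddle point N6 was pictured as pyramidalising and losing its donation into the carbonyl, which would stretch C3-N6.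

The calculation traced the turn about C3-N6 from one minimum to the other. The potential stands in for ωB97M-V/def2-TZVPD. The account of the energies comes first. Gas-phase electronic energy is meant, measured from the starting minimum. The path demands a climb of 12.5 kcal/mol to the saddle point. The path started from a single initial conformer. The guess for the barrier, 12.0 kcal/mol, was 0.5 kcal/mol too low. Just one of the two ways over the top was followed. Counted from the start, the final form is 4.4 kcal/mol lower. That gap between the two minima gives 16.9 kcal/mol for the reverse step. For end minus start the forecast was -11.0 kcal/mol, 6.6 kcal/mol too low.

Turning to the geometry, C3-N6 is 1.38 Å in the starting form, 1.46 Å at the top of the barrier and 1.37 Å in the final form. The guess for the axis at the transition state, 1.43 Å, turned out 0.03 Å too short. The total of the bond angles around N6 is 360° in the starting form, about 335° at the top of the barrier and 360° in the final form. In the starting form C3-O5 is 1.21 Å, at the top of the barrier 1.20 Å, in the final form 1.22 Å. Two torsions follow the turn itself. In the starting form the torsion O5-C3-N6-H6 is about 0°, at the top of the barrier 61°, in the final form about -175°. The dihedral angle O5-C3-N6-C7 is about 175° in the starting form, -63° at the top of the barrier and about 0° in the final form. At the top of the barrier H6 and C7 straddle the carbonyl plane and lean toward O5. The group joined through N6-C7 turns as well. At the top of the barrier the tilt about N6-C7, counted from flat, comes to about 40°; it is about 65° in the starting form and about 0° in the final form. One last contact links the fused ring system to the carbonyl. H2···O5 is 4.5 Å in the starting form, 3.4 Å at the top of the barrier and 2.1 Å in the final form.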